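I begin with the drawings and commit to what they show. One partner is `[CH:9]#[N+:2][CH2-:3]`, the same in both reactions. One alkyne is `CC(=O)OC[C:6]#[C:5]C`: C5 carries a methyl group and C6 carries the acetoxymethyl group. The other alkyne is `Cc1ccc([C:6]#[C:5]C)cc1`: C5 again carries a methyl group, and C6 now carries the 4-methylphenyl group. I write out one reaction in full: `[CH:9]#[N+:2][CH2-:3].CC(=O)OC[C:6]#[C:5]C>>CC(=O)OC[C:6]1=[C:5](C)[CH2:3][N:2]=[CH:9]1`. Two bonds form, C9-C6 and C3-C5. The product holds a five-membered ring. So the one change stands on C6, an atom that gains a bond.

The forecaster reasoned that the barrier would depend mainly on the empty orbital of the alkyne. The forecaster reasoned that the 4-methylphenyl ring would conjugate with the triple bond and would lower that orbital. The forecaster thought the acetoxymethyl group could not conjugate with the triple bond. It concluded that the 4-methylphenyl member would have the lower barrier. The forecaster expected some of that advantage to be offset and guessed a definite gap.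

Unless something else is named, an energy here is an electronic energy at ωB97M-V/def2-TZVP on geometries from B3LYP-D3(BJ)/def2-SVP in the gas phase, and a barrier is counted from the complex of the two partners. On the ordering of the two members, the blind forecast that the 4-methylphenyl member would have the lower barrier does not hold: the barrier in electronic energy above the complex of the two partners at ωB97M-V/def2-TZVP//B3LYP-D3(BJ)/def2-SVP in the gas phase for the 4-methylphenyl member, 16.8 kcal/mol, is higher than that for the acetoxymethyl member, 12.1 kcal/mol. The blind forecast of 3.0 kcal/mol for the gap by which the 4-methylphenyl member would lie below the other, both barriers taken in electronic energy above the complex of the two partners at ωB97M-V/def2-TZVP//B3LYP-D3(BJ)/def2-SVP in the gas phase, came out 7.7 kcal/mol too large. Set side by side, the barrier in electronic energy above the complex of the two partners at ωB97M-V/def2-TZVP//B3LYP-D3(BJ)/def2-SVP in the gas phase of the 4-methylphenyl member lies 4.7 kcal/mol above that of the acetoxymethyl member.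

Now I look at the two transition states. The group stands on C6. The next bond to ask about is C9-C6. C9-C6 at the transition state of the acetoxymethyl member, 2.45 Å, is shorter than that bond at the transition state of the 4-methylphenyl member, 2.50 Å. I turn to the other new bond. The optimised structures have C3-C5 at 2.42 Å at the transition state of the acetoxymethyl member and C3-C5 at 2.39 Å at the transition state of the 4-methylphenyl member. Within the 4-methylphenyl member I set the two bonds beside each other: C9-C6 at the transition state of the 4-methylphenyl member, 2.50 Å, is longer than C3-C5, 2.39 Å.

Lengths alone leave me short of a scale for progress, so I take one: bond orders are Wiberg bond orders in the IAO basis, at B3LYP-D3(BJ)/def2-SVP. For the acetoxymethyl member, C3-C5 and C9-C6 are about equally far along at the transition state of the acetoxymethyl member. Across the pair, the two members are about the same in the share of its change in bond order that C9-C6 has made and the share of its change in bond order that C3-C5 has made, all at the transition state. As for the place on the path, the transition state is early in both members.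

Where does each step end? The reaction energy in electronic energy between the minima at the two ends of the path at ωB97M-V/def2-TZVP//B3LYP-D3(BJ)/def2-SVP in the gas phase for the acetoxymethyl member, -92.5 kcal/mol, is lower than that for the 4-methylphenyl member, -88.8 kcal/mol.

I finish with a second set of barriers. For one member the calculation has a 10.7 kcal/mol barrier in electronic energy above the complex of the two partners at B3LYP-D3(BJ)/def2-SVP in the gas phase for the acetoxymethyl member. Beside it stands a 15.9 kcal/mol barrier in electronic energy above the complex of the two partners at B3LYP-D3(BJ)/def2-SVP in the gas phase for the 4-methylphenyl member.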